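Student: In this diene, which bond moves and when, and how high is the climb?

Start with what the drawing shows. The reactant is `Clc1ccc([C:5]([CH2:8][CH2:1][CH:2]=[CH2:7])=[CH2:4])cc1`. C5 carries the chlorophenyl ring, a double bond to the methylene C4, and a single bond to the methylene C8. C8 is joined to the methylene C1, C1 to C2, and C2 is doubly bonded to the terminal methylene C7. The two alkene ends, C4 and C7, are free to meet. In the product `Clc1ccc([C:5](=[CH2:8])[CH2:4][CH2:7][CH:2]=[CH2:1])cc1` the bond C7-C4 forms and C1-C8 breaks. C2-C1 rises to a double bond and so does C8-C5, while C7-C2 drops to a single bond and C5-C4 does too. Strip the labels away and reactant and product are the same compound. At the transition state the reacting atoms make a ring of six atoms, in a chair.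

What would one expect from that alone? A forecaster who saw only the structures reasoned that a reaction with identical ends should have its transition state at the middle of the path. It reasoned that the aryl group on the middle carbon of its three-carbon unit would give little help to the barrier, so that the barrier should be close to that of an unsubstituted diene of this kind. The forecaster thought that the forming and the breaking bond are partners across the same ring, so that neither should go ahead of the other. It also expected one smooth passage with no intermediate.

Now walk the path. Two conventions come before anything else: barriers are counted from the minimum at the reactant end of the path; unless something else is named they are given in electronic energy, in the gas phase, at B3LYP-D3(BJ)/def2-SVP. Also, the bond orders are of Wiberg's kind, in the IAO basis and the charges are IAO charges.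

Look at the two ends C7 and C4 on the way up, and at the link between C1 and C8 across the ring from them: 26% into the stretch of the path in which the bonds change, the electronic energy at B3LYP-D3(BJ)/def2-SVP in the gas phase stands at 21.8 kcal/mol above the minimum at the reactant end of the path; C7-C4 is 2.19 Å long (bond order 0.24), C1-C8 is 1.64 Å long (0.88).

Next ask where the top sits. The position: the blind forecast that the transition state would be central holds: judged by how far the bond changes have come, the transition state is central. For the height of that top the calculation gives a barrier of 29.9 kcal/mol in electronic energy above the minimum at the reactant end of the path at B3LYP-D3(BJ)/def2-SVP in the gas phase. On the same geometry, the second method yields a barrier of 36.5 kcal/mol in electronic energy above the minimum at the reactant end of the path at ωB97M-V/def2-TZVP//B3LYP-D3(BJ)/def2-SVP in the gas phase. As for the number itself, the blind forecast of 32.0 kcal/mol for the barrier in electronic energy above the minimum at the reactant end of the path at B3LYP-D3(BJ)/def2-SVP in the gas phase lies 2.1 kcal/mol over the calculated value.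

Past the top, look at the same two pairs of atoms again, and set the lengths and bond orders beside those you saw on the way up: 73% into the stretch of the path in which the bonds change, the electronic energy at B3LYP-D3(BJ)/def2-SVP in the gas phase stands at 22.1 kcal/mol above the minimum at the reactant end of the path; C7-C4 is 1.64 Å long (bond order 0.88), C1-C8 is 2.17 Å long (0.25).

That leaves two questions about how the path is built. Do the two sigma bonds keep pace? The blind forecast that the two bonds would change together along the path does not hold: along the path C7-C4 changes before C1-C8. And on the number of stages, the forecast that the path would run in one stage holds: along the path the bonds change in one stage.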